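`COC(=O)Oc1ccc[c:4]([N:9]=[N+:3]=[N-:1])[n:5]1`

The ring nitrogen N5 of the reactant `COC(=O)Oc1ccc[c:4]([N:9]=[N+:3]=[N-:1])[n:5]1` has two neighbours in its ring, and each of them carries a substituent. On one side stands C4, which bears the azide group; on the other stands a ring carbon that bears a methyl carbonate group through an oxygen atom. The remaining three ring carbons each carry a hydrogen. The azide group is a chain of three nitrogens: N9 is bonded to C4, N3 is the central atom with a formal positive charge, and N1 is the terminal atom with a formal negative charge. N5 itself carries no substituent and no formal charge. With the reacting atoms labelled, the reaction reads `COC(=O)Oc1ccc[c:4]([N:9]=[N+:3]=[N-:1])[n:5]1>>COC(=O)Oc1ccc[c:4]2[n:9][n:3][n:1][n:5]12`.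

In this step the terminal atom of the azide group joins the ring nitrogen, and the new bond N5-N1 forms. C4-N9, drawn as a single bond in the reactant, gains double-bond character in the same step. No bond breaks as drawn, and reactant and product are isomers. The product `COC(=O)Oc1ccc[c:4]2[n:9][n:3][n:1][n:5]12` is a fused bicycle of a six-membered ring and a five-membered ring, and the five-membered ring holds four nitrogens and one carbon. Its atoms run C4, N9, N3, N1, N5, and the bond between N5 and C4 belongs to both rings. The drawn product carries no formal charges. N5 is now a bridgehead nitrogen with three ring bonds: to C4, to N1 and to the carbon with the methyl carbonate group. That group is unchanged as drawn, and its oxygen remains bonded to the same carbon. The three ring hydrogens likewise stay on their carbons. A card of this reaction's class is counted over 40 reactions that we have computed ourselves, each with a path that joins its two ends; each is, as drawn, an azide-tetrazole ring closure; all of them start from a 2-azidopyridine with a group at position 6. At ωB97M-V/def2-TZVP//B3LYP-D3(BJ)/def2-SVP in the gas phase, all energies are electronic; a barrier counts from the minimum at the reactant end of the path. From 19.6 kcal/mol to 22.3 kcal/mol run the middle eight tenths of the card's barriers; the median of all is 20.2 kcal/mol. The card's test on itself: each member is left out in turn and given the median of the others; the mean absolute error is 0.9 kcal/mol, and 88% of the estimates lie within two kcal/mol. Made without this reaction, the estimate is 20.2 kcal/mol. Computed for this reaction itself, the barrier is 22.1 kcal/mol. This barrier lies inside the span in which eight of ten of the card's barriers lie. At 1.9 kcal/mol too low, the estimate's miss is larger than the card's mean error of 0.9 kcal/mol. At the saddle point, for N5-N1 eight of ten of the card's reactions have 1.89 Å to 1.98 Å, the card estimates 1.96 Å, and the calculation gives 1.92 Å. As judged by how far its bonds have changed, the saddle point is central.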